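The forecaster thought at once of an insertion: the carbon-hydrogen bond of an alkane would add across the two ends of a three-atom charged unit in a single event. The whole change, with labels on the reacting atoms, is `C[CH3:1].[H]/N=[C-:4]\[NH+:3]=[N:9]/C>>[H]/N=[C:4](\[NH:3][NH:9]C)[CH2:1]C`. As drawn, C4 carries the formal negative charge, N3 next to it carries the formal positive charge, and N9 sits at the other end with a methyl group on it. The alkane brings C1 and H1. To keep the names straight, partner A is `[H]/N=[C-:4]\[NH+:3]=[N:9]/C`, which bears N3, C4 and N9, and partner B is `C[CH3:1]`, which bears C1 and H1.

Reading the drawn structures, C1-C4 forms, N9-H1 forms and C1-H1 breaks. The product is a neutral chain, `[H]/N=[C:4](/[CH2:1]C)[NH:3][NH:9]C`, with the ethyl group now on C4 and the hydrogen on N9.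

The forecaster reasoned that the carbon-hydrogen bond of the alkane would be hard to break, since it judged that bond to be strong, nonpolar and unactivated. It also pictured the reacting atoms having to line up in a small cyclic array, and it thought that the hydrogen would have to reach a nitrogen two atoms away from the carbon making the new bond. That arrangement was expected to be awkward. The forecaster assumed that a large release of energy would pull the barrier down somewhat. The methyl group on N9 and the ethyl fragment were expected to help only slightly. From all this the forecaster concluded that the barrier should be high.

On geometry, the forecaster argued that the hydrogen transfer would lead the motion, so the new carbon-carbon bond should still be long at the top of the climb. The breaking carbon-hydrogen bond was expected to be clearly stretched, with the hydrogen roughly midway on its trip to nitrogen. Weighing the expected release of energy against bond breaking that it thought would already be going on, the forecaster judged that the transition state should be central.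

Now to what the calculation has for the saddle point, starting with the geometry. For the new carbon-carbon contact, the optimised structure has C1-C4 measuring 2.33 Å at the transition state, against C1-C4 measuring 1.52 Å at the product end of the path. On that distance, the blind forecast of 2.20 Å for C1-C4 at the transition state came out 0.13 Å too short, which counts as a hit. The alkane's own bond to hydrogen starts with C1-H1 measuring 1.10 Å at the reactant end of the path, and the saddle point shows C1-H1 measuring 1.29 Å at the transition state. The forecast of 1.35 Å for C1-H1 came out 0.06 Å too long, which counts as a hit. The hydrogen's other contact completes the set, with N9-H1 measuring 1.43 Å and N9-H1 measuring 1.02 Å at the product end of the path.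

Next the energy. A word on conventions is needed here: unless something else is named, an energy here is an electronic energy at M06-2X/def2-TZVP on geometries from B3LYP-D3(BJ)/def2-SVP in the gas phase, and a barrier is counted from the separated molecules. What does it cost to bend each molecule into the shape it has at the saddle point? In the computed breakdown, the 24.3 kcal/mol of electronic energy to distort partner A, the 18.4 kcal/mol of electronic energy to distort partner B and the electronic interaction energy of -21.2 kcal/mol between them add up to the barrier of 21.5 kcal/mol in electronic energy above the separated molecules at B3LYP-D3(BJ)/def2-SVP in the gas phase. Between the two molecules, the electronic distortion energy of partner B at B3LYP-D3(BJ)/def2-SVP in the gas phase, 18.4 kcal/mol, is smaller than that of partner A, 24.3 kcal/mol. Three methods were tried on one set of geometries, and on the geometries optimised at B3LYP-D3(BJ)/def2-SVP, the saddle point's and those of the minima on both sides, the barrier in electronic energy above the separated molecules in the gas phase comes to 21.5 kcal/mol at B3LYP-D3(BJ)/def2-SVP, 22.3 kcal/mol at ωB97M-V/def2-TZVP and 22.4 kcal/mol at M06-2X/def2-TZVP. Regarding the height of the climb, the blind forecast of 42.0 kcal/mol for the barrier in electronic energy above the separated molecules at M06-2X/def2-TZVP//B3LYP-D3(BJ)/def2-SVP in the gas phase came out 19.6 kcal/mol too high.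

What remains is how far along the bonds are when the top is reached. For this, bond orders are Wiberg bond orders in the IAO basis and charges are IAO charges, at B3LYP-D3(BJ)/def2-SVP. In those terms the saddle point has a C1-C4 bond order of 0.27 at the transition state, an N9-H1 bond order of 0.35 and a C1-H1 bond order of 0.58. Put as shares of the whole change, C1-C4 stands at 28% of its change in bond order, N9-H1 stands at 38% of its change in bond order and C1-H1 stands at 40% of its change in bond order. For the two bonds to the moving hydrogen, at the transition state, C1-H1 and N9-H1 are about equally far along. The nitrogen-nitrogen link is also touched, and the calculation finds an N3-N9 bond order of 1.11 at the transition state. Electron flow between the two molecules can be read from the fragment charges: partner A has taken up 0.04 e of charge at the transition state. As for the course of the path, the path runs in one stage. Over the whole set, the three forming and breaking bonds have made 35% of their change in bond order on average at the transition state. As to where the saddle point lies along the way, the blind forecast that the transition state would be central does not hold: the transition state is early.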